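Notes to self on the methoxy shift in `C=[C:5]([O:6]C)[C:3](C)=[C:2](O)O`. On seeing the structures, the forecaster thought of a shift of the methoxy oxygen across the three-carbon frame C5, C3, C2. That much can be read off the drawing. O6 sits on C5 in the reactant and on C2 in the product `C=[C:5]=[C:3](C)[C:2](O)(O)[O:6]C`. C5-O6 breaks and C2-O6 forms. C2 ends up as a saturated carbon that carries two hydroxyl groups and the methoxy group. C5 ends up as the middle carbon of an allene. The reacting atoms C2, C3, C5 and O6 form a ring of four atoms at the transition state.

Now the reasoning behind the guesses, kept short. The forecaster pictured the oxygen bridging the two carbons with both contacts only partial. It reasoned that the two hydroxyl groups would let C2 carry positive charge as the old carbon-oxygen bond loosens, while the methoxy oxygen would take up negative charge. The forecaster argued that this charge separation should soften the cost of the four-membered arrangement. It thought that the lost conjugation should still keep the barrier above what allowed pericyclic reactions need. The forecaster judged the product side to be the costlier one, since an allene was thought to be worth less than a conjugated diene. It also reasoned that C2 would trade a carbon-carbon pi bond for a single bond to oxygen. From an energy-consuming step the forecaster inferred that the transition state should lie toward the product. On the lengths, the forecaster expected stretched contacts of the kind an alkoxide would make over an allyl cation, and it expected the new bond to be the tighter of the two.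

On to the calculation, geometry before anything else. As a reference for the old bond, the optimised reactant has C5-O6 at 1.39 Å at the reactant end of the path. For the new bond the reference is C2-O6 at 1.40 Å at the product end of the path. At the saddle point the new contact is found as C2-O6 at 1.73 Å at the transition state. About this distance, the forecast of 1.98 Å for C2-O6 came out 0.25 Å too long. The bond that is being given up stands as C5-O6 at 1.72 Å. The forecast of 2.06 Å for C5-O6 came out 0.34 Å too long. Side by side, C2-O6 at the transition state, 1.73 Å, and C5-O6, 1.72 Å, are about the same.

How far have the bonds come? A convention to fix beforehand: by bond order is meant the Wiberg bond order in the IAO basis, by charge the IAO charge, at B3LYP-D3(BJ)/def2-SVP. The two carbon-oxygen contacts show a bond order of 0.54 for C2-O6 at the transition state and a bond order of 0.56 for C5-O6. The carbon frame shows a bond order of 1.04 for C2-C3 and a bond order of 1.48 for C5-C3. In terms of progress, C2-O6 stands at 57% of its change in bond order, and C5-O6 stands at 44% of its change in bond order. Averaged, the two forming and breaking bonds have made 51% of their change in bond order on average. Also worth writing down: the path runs in one stage. Where the saddle point sits along the path: the blind forecast that the transition state would be late does not hold: the saddle point is central.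

Charges, each atom beside its own reactant value. C2 goes from a charge of 0.41 e on C2 at the reactant end of the path to a charge of 0.56 e on C2 at the transition state. O6 has a charge of -0.32 e on O6 at the reactant end of the path and then a charge of -0.33 e on O6 at the transition state. C5 has a charge of 0.20 e on C5 at the reactant end of the path and then a charge of 0.18 e on C5 at the transition state.

Energies come at the end of these notes. The convention: unless something else is named, an energy here is an electronic energy at ωB97M-V/def2-TZVP on geometries from B3LYP-D3(BJ)/def2-SVP in the gas phase, and a barrier is counted from the minimum at the reactant end of the path. Between the two minima the computation yields a reaction energy in electronic energy between the minima at the two ends of the path at ωB97M-V/def2-TZVP//B3LYP-D3(BJ)/def2-SVP in the gas phase that comes to 16.2 kcal/mol. The climb to the four-membered saddle point comes out as a 69.9 kcal/mol barrier in electronic energy above the minimum at the reactant end of the path at ωB97M-V/def2-TZVP//B3LYP-D3(BJ)/def2-SVP in the gas phase. Against that number, the blind forecast of 40.0 kcal/mol for the barrier in electronic energy above the minimum at the reactant end of the path at ωB97M-V/def2-TZVP//B3LYP-D3(BJ)/def2-SVP in the gas phase came out 29.9 kcal/mol too low.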